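Which bonds change in `C[SiH:2](C)[CH2:5]/[CH:1]=[CH:7]/C1OCCO1>>C[SiH:2](C)[C@H:7](C1OCCO1)[CH:1]=[CH2:5]`, between which atoms, and what barrier does the calculation give for this step?

As drawn, from left to right, this step is a 1,3-silyl shift of an allylsilane.

Si2-C7 forms and Si2-C5 breaks, so the silicon atom exchanges one end of a three-carbon chain for the other end. The chain runs from C5 through C1 to C7. In the same step, C1-C7 drops to a single bond and C5-C1 rises to a double bond. Two bonds at silicon and two bonds within the chain therefore change, and reactant and product are isomers, neutral on both sides of the arrow.

The reactant has an open-chain allylsilane unit and no stereocentre as drawn. C5 is a methylene carbon joined to Si2 and C1. C1 and C7 each carry one hydrogen, and the double bond between them is drawn trans, with C5 and the ring substituent of C7 on opposite sides. Si2 carries two methyl groups and one hydrogen, and it keeps all three in the product. The ring substituent is a five-membered ring of three carbons and two oxygens, attached through the carbon that stands between the two oxygens. That ring is drawn the same on both sides of the arrow.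

New in the product is the bond from Si2 to C7, which makes C7 a stereocentre bearing silicon, the ring substituent, C1 and one hydrogen. C5 is now a methylene end, doubly bonded to C1.

Barriers from the reactant at its lowest located minimum, in electronic energy, in the gas phase, on geometries optimised at B3LYP-D3(BJ)/def2-SVP.

The barrier of this step: 50.3 kcal/mol at B3LYP-D3(BJ)/def2-SVP; 49.2 kcal/mol at B3LYP-D3(BJ)/def2-TZVP; the move, -1.1 kcal/mol.

Of its class 34 steps are computed alike: for them that move has a median of -1.3 kcal/mol, and eight of ten lie between -1.6 kcal/mol and -1.1 kcal/mol: this step lies at the upper edge of that span.

Add the class's median to a barrier at B3LYP-D3(BJ)/def2-SVP: in eight of ten or more of these steps the sum lay within 0.3 kcal/mol of the barrier at B3LYP-D3(BJ)/def2-TZVP; on a next step of the class allow for as much.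

For this step the sum is 49.0 kcal/mol and the barrier at B3LYP-D3(BJ)/def2-TZVP 49.2 kcal/mol: 0.2 kcal/mol apart, within the allowance.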